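How does `CS[C:9](=[S:8])[O:1][CH2:2][CH:5]1CCCC1>>CS[C:9]([SH:8])=[O:1].C1CC[C:5](=[CH2:2])C1` run, and how high is its barrier?

Start with the ring of atoms in which the bonds change: at the saddle point six atoms form it, H5, S8, C9, O1, C2 and C5. Now read the reactant `CS[C:9](=[S:8])[O:1][CH2:2][CH:5]1CCCC1` atom by atom. C9 carries a methylsulfanyl group, a double bond to S8 and a single bond to O1. O1 is joined to the methylene carbon C2, and C2 is joined to C5. The carbocycle as drawn has five members. C5 belongs to it and carries H5.

The drawn products tell which bonds must change. In `C1CC[C:5](=[CH2:2])C1`, C2 and C5 share a double bond. In `CS[C:9]([SH:8])=[O:1]`, S8 carries the former H5, and O1 is bound to C9 by a double bond. So H5-S8 forms, H5-C5 breaks and C2-O1 breaks. C5-C2 rises to a double bond, O1-C9 rises to a double bond, and C9-S8 drops to a single bond. That makes one bond formed, two broken and three changed in order, all in the same step. Each of the atoms H5, S8, C9, O1, C2 and C5 stands in two of these six bonds. The methylsulfanyl group stays on C9, and the carbocycle stays closed. One reactant thus gives two products, an alkene with an exocyclic double bond and a sulfur-bearing carbonyl compound.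

How high is the pass for this one step?

Energies are electronic, at B3LYP-D3(BJ)/def2-SVP; the barrier is counted from the minimum at the reactant end of the path; each number in a solvent rests on single points at the gas-phase geometries and is set against the gas phase; 0.5 kcal/mol or less counts as about the same. For this step the calculation finds a barrier of 37.6 kcal/mol in the gas phase. Acetonitrile lowers the barrier by 1.5 kcal/mol in the conductor-like model and lowers it by 1.2 kcal/mol in SMD. Toluene lowers the barrier by 0.8 kcal/mol in the conductor-like model and lowers it by 0.4 kcal/mol in SMD: the second counts as about the same as in the gas phase. Of the two solvents in the conductor-like model, acetonitrile gives the lower barrier, by 0.7 kcal/mol.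

By charge is meant the IAO charge. The named atoms are H5, S8, C9, O1, C2 and C5 of the reactant as drawn, and at them H5-S8 forms, H5-C5 and C2-O1 break, C5-C2 and O1-C9 rise to double bonds, and C9-S8 drops to a single bond. Signs aside, the named atoms bear 0.27 e more charge at the transition state than at the reactant end of the path. Take 100 steps computed alike whose named atoms bear over 0.10 e more charge, signs aside, at the transition state: acetonitrile in the conductor-like model lowers the barrier in 64 of them, leaves it about the same in 20 and raises it in 16; this step is among the 64 with the lower barrier; in SMD acetonitrile lowers this step's barrier.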